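The reactant end of the path holds a four-membered lactone ring, and every drawn bond of that ring is still in place. The step as drawn is `COc1cccc([C@:1]2(C(F)(F)F)[CH2:2][C:3](=O)[O:4]2)c1>>COc1cccc([C:1](C(F)(F)F)=[CH2:2])c1.O=[C:3]=[O:4]`. As drawn, from left to right, this step is a loss of carbon dioxide from a beta-lactone ([2+2] cycloreversion to an alkene). The ring atoms are C1, C2, C3 and O4. C1 carries the trifluoromethyl group and an aryl ring with a methoxy group in the meta position, besides its ring partners C2 and O4. C2 is a methylene carbon. C3 is the carbonyl carbon, bonded to C2 and O4 in the ring and to an unlabelled oxygen outside it. C1 is a stereocentre in the reactant and stands in the alkene with only three neighbours. Neither the methoxy group nor the aromatic ring carries a bond that the drawing changes.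

Two bonds break, C2-C3 and C1-O4. These two ring bonds share no atom, so the ring parts into two fragments: C1 with C2, and C3 with O4. The fragment with C3 and O4 leaves as carbon dioxide, and the fragment with C1 and C2 stays with the aryl ring and the trifluoromethyl group. C2-C1 rises to a double bond in the alkene. O4-C3 rises to a double bond in carbon dioxide, beside the unlabelled oxygen. Which bond goes first stays open from the drawing alone, and so does the height of the barrier.

In what follows, the level is B3LYP-D3(BJ)/def2-SVP in the gas phase and the energies are given in electronic energy, unless something else is named; a barrier is counted from the minimum at the reactant end of the path. The bond orders are of Wiberg's kind, in the IAO basis. Along the path the bonds change in one stage. Do the two ring bonds break together or one after the other? Along the path C1-O4 changes before C2-C3. C1-O4 is half changed at 39% of the stretch of the path in which the bonds change, and C2-C3 is half changed at 66% of that stretch.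

The atoms to watch next are C1 and O4. At 49% of the stretch of the path in which the bonds change the electronic energy at B3LYP-D3(BJ)/def2-SVP in the gas phase is 34.6 kcal/mol above the minimum at the reactant end of the path, with C2-C3 at 1.61 Å (bond order 0.80), C1-O4 at 2.17 Å (0.32). Where does the transition state lie? The transition state lies at 59% of the stretch of the path in which the bonds change, and judged by how far the bond changes have come, the transition state is central. How high is this saddle point? The calculation gives a 36.8 kcal/mol barrier in electronic energy above the minimum at the reactant end of the path at B3LYP-D3(BJ)/def2-SVP in the gas phase. Beside it stands a 45.4 kcal/mol barrier in electronic energy above the minimum at the reactant end of the path at ωB97M-V/def2-TZVP//B3LYP-D3(BJ)/def2-SVP in the gas phase. Which of the two ring bonds has come further at the transition state? At the transition state, C1-O4 is further along than C2-C3.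

C2-C3 is the bond to look at next. At 75% of the stretch of the path in which the bonds change the electronic energy at B3LYP-D3(BJ)/def2-SVP in the gas phase is 29.5 kcal/mol above the minimum at the reactant end of the path, with C2-C3 at 1.90 Å (bond order 0.33), C1-O4 at 2.34 Å (0.04). The point at 75% of that stretch is not the path's end: its energy stands 44.2 kcal/mol above the minimum at the product end of the path. The step as a whole comes out with a reaction energy of -14.7 kcal/mol in electronic energy between the minima at the two ends of the path at B3LYP-D3(BJ)/def2-SVP in the gas phase.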